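What could the forecaster see, and what was hidden? It could see the two drawn structures, `C[CH:5](C/[CH:7]=[CH:1]/N)[C:3](=O)O` and `C[CH:5]1C[CH:7]1[CH:1](N)[C:3](=O)O`, the list of bonds that change, and the question asked. It saw no energy, no length and no bond order from the calculation.

What can anyone read off the drawing? C5 carries a methyl group, the carboxyl carbon C3 and a methylene group that leads on to C7. C7 is doubly bonded to C1, and C1 carries the amino group. In the product, C5-C7 forms and makes a three-membered ring out of C5, the methylene carbon and C7. C3-C1 forms, C5-C3 breaks, and C1-C7 drops to a single bond. The carboxyl group therefore leaves C5 and ends up on C1, next to the amino group. The four reacting atoms C5, C3, C1 and C7 make up a ring of four atoms at the transition state.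

How did the forecaster get from there to its guesses? The forecaster pictured a migration of the carboxyl group joined to a ring closure, and it thought that this offered no favourable orbital pathway and no stabilising intermediate. The forecaster argued that the amino group should leave C1 as the poorer end of the double bond, so that an already poor carboxyl carbon would be delivered to the unsuitable end. It reasoned that the carboxyl group would migrate badly for want of a bridging orbital, a mistaken premise, since the π* orbital of the C=O group can serve as one. It also expected part of the cost of the small ring to fall due at the transition state. The forecaster concluded that the barrier should lie above the values usual for pericyclic reactions. The forecaster reasoned that three bonds reorganising in one event, with a product burdened by the ring and a reactant giving up its enamine conjugation, should put the transition state in a central position. Both forming bonds were expected to be long and alike, with the C3-C1 contact expected to be the longer one, since the forecaster thought the carboxyl carbon would arrive late.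

What has to be known first? The geometry of the saddle point, bond by bond. For the ring-closing bond the optimised structure has C5-C7 at 1.96 Å at the transition state, against C5-C7 at 1.51 Å at the product end of the path. The blind forecast of 2.10 Å for C5-C7 at the transition state came out 0.14 Å too long, which counts as a hit.

Where does the migrating carbon stand? The calculation places C3-C1 at 1.65 Å, and the bond it is leaving shows C5-C3 at 1.84 Å. On the new bond to C1, the forecast of 2.20 Å for C3-C1 came out 0.55 Å too long.

Lengths alone leave open how much bonding is present. A convention is needed here: bond orders are Wiberg bond orders in the IAO basis and charges are IAO charges, at B3LYP-D3(BJ)/def2-SVP. The saddle point carries a C3-C1 bond order of 0.71 at the transition state and a C5-C7 bond order of 0.29. For the departing bond there is a C5-C3 bond order of 0.60, and for the former double bond a C1-C7 bond order of 1.09.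

How far has each bond travelled? C3-C1 has made 77% of its change in bond order, while C5-C7 has made 29% of its change in bond order. The forming bonds are less alike than forecast, and the guess that C3-C1 would be the longer and later of them did not hold. C5-C3 has made 37% of its change in bond order. In the mean, the three forming and breaking bonds have made 48% of their change in bond order on average. As to where the saddle point lies on the path, the blind forecast that the transition state would be central holds: the transition state is central.

Does the sequence along the path say the same as the snapshot? Along the path C3-C1 changes before C5-C7, and along the path C5-C3 lags behind C3-C1. Along the path the bonds change in one stage.

What remains is the height, and a height needs a stated convention: what follows is electronic energy at ωB97M-V/def2-TZVP on geometries from B3LYP-D3(BJ)/def2-SVP in the gas phase wherever nothing else is named, with each barrier counted from the minimum at the reactant end of the path. Between the two ends, the computed path has a reaction energy of 8.7 kcal/mol in electronic energy between the minima at the two ends of the path at ωB97M-V/def2-TZVP//B3LYP-D3(BJ)/def2-SVP in the gas phase. The climb to the four-membered saddle point comes out as a barrier of 90.9 kcal/mol in electronic energy above the minimum at the reactant end of the path at ωB97M-V/def2-TZVP//B3LYP-D3(BJ)/def2-SVP in the gas phase. The blind forecast of 65.0 kcal/mol for the barrier in electronic energy above the minimum at the reactant end of the path at ωB97M-V/def2-TZVP//B3LYP-D3(BJ)/def2-SVP in the gas phase came out 25.9 kcal/mol too low.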